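`FC(F)(F)C[C@:5]1([F:3])[N:9]=[N:6]1`

What changes in the bonds of this step, and what does the calculation give for it? C5, the reacting carbon, bears the fluorine F3 and a methylene group that carries a trifluoromethyl group: `FC(F)(F)C[C@:5]1([F:3])[N:9]=[N:6]1>>FC(F)(F)C[C:5][F:3].[N:9]#[N:6]`. As drawn, from left to right, this step is a loss of dinitrogen from a diazirine to a carbene. The reactant contains a three-membered ring of one carbon and two nitrogen atoms. C5 is the ring carbon and has four bonds, to F3, the methylene carbon, N9 and N6. N9 and N6 are joined by a double bond and carry no further substituent. The product side holds two separate molecules. One is dinitrogen, in which N9-N6 rises to a triple bond. The other is the carbene, in which C5 has two partners, F3 and the methylene carbon. Two bonds break, C5-N9 and C5-N6, and no new bond forms between atoms that were unbonded in the reactant. One set of geometries, optimised at B3LYP-D3(BJ)/def2-SVP, serves both levels; a reaction energy is the difference between the separate, relaxed molecules of the two sides; the energies are electronic, in the gas phase. From B3LYP-D3(BJ)/def2-SVP to ωB97M-V/def2-TZVP this step's reaction energy goes from 14.2 kcal/mol to 7.4 kcal/mol; the shift is -6.8 kcal/mol. Within the class, over 107 counted steps, the same change of level shifts the reaction energy by -6.2 kcal/mol in the median, by -6.8 kcal/mol to -5.3 kcal/mol in eight of ten; this step is among those counted and lies at the lower end of that span. As to a further step of the class, its reaction energy at B3LYP-D3(BJ)/def2-SVP less 6.2 kcal/mol stands for the one at ωB97M-V/def2-TZVP, give or take 0.9 kcal/mol (how far that span reaches from its median); it is the shift's spread that the margin measures: how near either level comes to the true value is another matter. On this step: 14.2 kcal/mol less 6.2 kcal/mol gives 8.0 kcal/mol, where ωB97M-V/def2-TZVP gives 7.4 kcal/mol; the two values lie 0.6 kcal/mol apart, inside the margin.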